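Student: How high is the barrier for closing `N=[C:8]=[C:6](N)C[C:5](=O)[OH:1]` to `[H]/N=C(\O)C1(N)CC1=O`, and what does the transition state look like?

Tutor: Let us begin with what a forecaster thought on seeing only the two structures. The forecaster pictured a four-centre array in which a sigma bond of the acid adds across the cumulated double bond. It reasoned that arrays of this kind overlap poorly and would be costly in themselves. The forecaster also argued that the product, a three-membered ring holding a ketone, should lie well above the open chain, so the transition state should look like the product. The forecaster mistakenly thought that the amino group on C6 would push electron density toward C6 (such a donor in fact pushes it toward the far carbon, C8), and so reasoned that the new carbon-carbon bond could begin to form before the oxygen had moved much. Even so, it reasoned that cutting a carbon-oxygen bond of an acid with no outside help would demand a great deal of energy, and it expected a correspondingly high barrier. For the geometry, the forecaster expected a carbon-carbon contact that should be well developed though still stretched. The departing carbon-oxygen bond should, in the forecaster's view, be clearly elongated, with the oxygen roughly midway between its two carbon partners. The overall guess was a late transition state.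

Now read the labelled reaction, `N=[C:8]=[C:6](N)C[C:5](=O)[OH:1]>>[H]/N=[C:8](\[OH:1])[C:6]1(N)C[C:5]1=O`. The hydroxyl oxygen O1 sits on the acid carbon C5 in the reactant and on C8 in the product. The bond C5-O1 breaks, O1-C8 forms and C5-C6 forms. One methylene group links C5 and C6, so the new bond closes a ring of three carbons. At the saddle point the reacting atoms C5, C6, C8 and O1 make up a ring of four atoms.

What does the geometry look like there? Start with the ring-closing bond. In the product minimum the optimised structure has a C5-C6 distance of 1.50 Å at the product end of the path, while the saddle point shows a C5-C6 distance of 2.16 Å at the transition state. On that length, the forecast of 1.70 Å for C5-C6 was 0.46 Å too short. Next comes the bond that is given up. It starts from a C5-O1 distance of 1.35 Å at the reactant end of the path, and at the saddle point the calculation finds a C5-O1 distance of 1.80 Å at the transition state. The forecast of 1.90 Å for C5-O1 was 0.10 Å too long, which counts as a hit. The third bond is the one that receives the oxygen, and here O1-C8 at the transition state, 1.53 Å, is shorter than C5-O1, 1.80 Å.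

How far has each bond come? A word on definitions: bond orders are Wiberg bond orders in the IAO basis and charges are IAO charges, at B3LYP-D3(BJ)/def2-SVP. By that measure C5-C6 stands at 23% of its change in bond order at the transition state, whereas O1-C8 stands at 70% of its change in bond order. For the breaking bond, C5-O1 stands at 61% of its change in bond order. As for the sequence, along the path C5-O1 changes before C5-C6, and along the path C5-C6 lags behind O1-C8. The guess that the carbon-carbon bond could begin to form before the oxygen had moved much therefore does not hold. The motion across the top belongs to a single imaginary frequency of 330i cm-1, in which C5-O1 makes up 74% of the stretching of the three forming and breaking bonds in the imaginary mode. Over the whole set, on average the three forming and breaking bonds stand at 51% of their change in bond order at the transition state. Regarding the place of the saddle point on the path: the blind forecast that the transition state would be late does not hold: this is a central transition state.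

That leaves the energies. The convention is this: energies are given in electronic energy at M06-2X/def2-TZVP//B3LYP-D3(BJ)/def2-SVP in the gas phase, unless something else is named, and a barrier is counted from the minimum at the reactant end of the path. Between the two ends the computed result is a 16.8 kcal/mol reaction energy in electronic energy between the minima at the two ends of the path at M06-2X/def2-TZVP//B3LYP-D3(BJ)/def2-SVP in the gas phase. The climb to the saddle point is a barrier in electronic energy above the minimum at the reactant end of the path at M06-2X/def2-TZVP//B3LYP-D3(BJ)/def2-SVP in the gas phase that comes to 55.1 kcal/mol. Against that value, the blind forecast of 45.0 kcal/mol for the barrier in electronic energy above the minimum at the reactant end of the path at M06-2X/def2-TZVP//B3LYP-D3(BJ)/def2-SVP in the gas phase was 10.1 kcal/mol too low.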